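Start with what sits on the reacting atoms in the drawing: `c1ccc(C[C:5]#[CH:2])nc1.C[S:7][OH:3]>>C[S@@:7](/[CH:2]=[CH:5]/Cc1ccccn1)=[O:3]`. As drawn, from left to right, this step is a syn addition of a sulfenic acid to an alkyne over five centres, giving the vinyl sulfoxide.

On the left stand two molecules. The alkyne `c1ccc(C[C:5]#[CH:2])nc1` has a triple bond between C2 and C5. C2 is the open end of that triple bond and carries one hydrogen. C5 carries a methylene group, and that methylene joins the pyridine ring at the ring carbon next to the nitrogen. The partner `C[S:7][OH:3]` is the sulfenic acid: S7 holds a methyl group and O3, and O3 holds H3. On the right stands one molecule, the vinyl sulfoxide `C[S@@:7](/[CH:2]=[CH:5]/Cc1ccccn1)=[O:3]`. Two bonds are new there, C2-S7 and C5-H3, and one is gone, O3-H3. H3 passes from O3 to C5. S7 now holds three groups: the methyl group, O3 and C2. The sulfur-oxygen link is drawn single on the left and double on the right, and C5-C2 is drawn triple on the left and double on the right. C2 holds S7 and its hydrogen, and C5 holds the former H3 and the methylene group. Across C5-C2, S7 and H3 are drawn on the same side. The sulfur centre is drawn with a defined configuration.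

The energies are electronic, in the gas phase; one set of geometries, optimised at B3LYP-D3(BJ)/def2-SVP, serves both levels; each reaction energy is taken between the separate, relaxed molecules of the two sides. At B3LYP-D3(BJ)/def2-SVP this step's reaction energy is -25.0 kcal/mol; at B3LYP-D3(BJ)/def2-TZVP it is -31.9 kcal/mol, a shift of -6.9 kcal/mol. Over 289 counted steps of this class, the median shift is -5.9 kcal/mol, with eight of ten between -6.6 kcal/mol and -4.5 kcal/mol; this step, one of those counted, lies under that span. For a further step in this class, take 5.9 kcal/mol off its reaction energy at B3LYP-D3(BJ)/def2-SVP to estimate the one at B3LYP-D3(BJ)/def2-TZVP, with a margin of 1.4 kcal/mol, as far as that span reaches from the median; that margin is on the change of level alone. Worked on this step, -25.0 kcal/mol less 5.9 kcal/mol makes -30.9 kcal/mol; the value computed at B3LYP-D3(BJ)/def2-TZVP is -31.9 kcal/mol, 1.0 kcal/mol away, inside the margin; a step beyond the span's end nearer the median can still lie inside the margin, which is the span's longer side.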